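In `CO[C:1](=O)[C@:3]1(C)[CH:9]=[CH:4][CH:7]=[C:6]1Br>>CO[C:1](=O)[C@H:9]1[C:3](C)=[C:6](Br)[CH:7]=[CH:4]1`, C1-C9 forms and C1-C3 breaks. The step drawn here, read from left to right, is a [1,5]-sigmatropic shift of an acyl group around a cyclopentadiene ring.

What is the starting molecule? The reactant `CO[C:1](=O)[C@:3]1(C)[CH:9]=[CH:4][CH:7]=[C:6]1Br` has a ring of five carbons, in the order C3, C9, C4, C7, C6 and back to C3. The ring holds two double bonds, C9-C4 and C7-C6, and the single bond C4-C7 joins them. C3 is the one ring atom without a double bond.

What sits at C3? This atom is a stereocentre with four carbon neighbours: the ring atoms C9 and C6, a methyl group, and C1. C1 is the carbonyl carbon of a methyl ester, so it bears a carbonyl oxygen and a methoxy group.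

What sits at the other ring atoms? C6 bears a bromine atom and no hydrogen. C9, C4 and C7 bear one hydrogen each.

Where does the ester group end up? C3 has two ring neighbours, and C1 becomes attached to C9, the neighbour with a hydrogen. The carbonyl oxygen and the methoxy group stay on C1 in the same step.

What becomes of the double bonds? C3-C6 rises to a double bond. C4-C7 rises to a double bond as well. C9-C4 drops to a single bond. C7-C6 also drops to a single bond.

What is new in the product? In `CO[C:1](=O)[C@@H:9]1[CH:4]=[CH:7][C:6](Br)=[C:3]1C`, the stereocentre is C9, which bears the ester group and its hydrogen. C3 now carries the methyl group as a member of a double bond to the bromine-bearing C6.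

Both barriers count from the reactant at its lowest located minimum, at B3LYP-D3(BJ)/def2-SVP in the gas phase, with geometries and harmonic frequencies of that level; in this class one molecule passes through the saddle point. Vibrations keep half a quantum each even at absolute zero: the zero-point energy; its change on the way to the saddle point goes into the barrier. This reaction's barrier: 29.2 kcal/mol in electronic energy, 27.8 kcal/mol with zero-point energy; the correction is -1.4 kcal/mol. In the 145 reactions counted for this class the median correction is -1.0 kcal/mol, four in five from -1.5 kcal/mol to -0.8 kcal/mol. Taking 1.0 kcal/mol off the electronic barrier of each of these reactions gave the one with zero-point energy to within 0.5 kcal/mol in at least four cases in five: the margin to keep. 29.2 kcal/mol less 1.0 kcal/mol leaves 28.2 kcal/mol; computed: 27.8 kcal/mol; the gap, 0.4 kcal/mol, lies inside the margin.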